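`COC(=O)[C:2]1=[C:9](C(=O)OC)[N:3](C)[C:7](=[O:1])[C:10]1=[O:8]`

The starting material is a five-membered ring. C2 and C9 are joined by a double bond, and each carries a methyl ester group. N3 carries a methyl group and sits next to C9. C7 and C10 are bonded to each other, with C7 bearing O1 and C10 bearing O8 as carbonyl groups, and C7 is also bonded to N3. The reaction as drawn is `COC(=O)[C:2]1=[C:9](C(=O)OC)[N:3](C)[C:7](=[O:1])[C:10]1=[O:8]>>COC(=O)[C:2](/[C:9](C(=O)OC)=[N:3]/C)=[C:10]=[O:8].[C-:7]#[O+:1]`.

As drawn, from left to right, this step is a loss of carbon monoxide from a pyrrole-2,3-dione to an imidoylketene.

Both ring bonds at C7 go: N3-C7 breaks and C7-C10 breaks, and C7 leaves with O1 as carbon monoxide. In the open chain that stays, N3-C9 rises to a double bond, C10-C2 rises to a double bond and C2-C9 drops to a single bond, while in the carbon monoxide C7-O1 rises to a triple bond.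

How hard should that be? The forecaster thought the weak C7-C10 bond between the two carbonyl groups would be cheap to lose. The forecaster expected the nitrogen lone pair to help, since the electron flow toward the imine would already be prepared in the reactant. The two ester groups should stabilise the conjugated product and should weaken the ring bonds to C7. Against this, the forecaster judged that breaking a carbon-carbon bond while giving up the amide stabilisation would cost energy. For the overall step, the forecaster reasoned that carbon monoxide would be a stable product to gain. It also reasoned that making a ketene and an imine from a conjugated dione and an amide would cost more and would leave the step uphill in electronic energy.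

Now to the energies. Unless something else is named, an energy here is an electronic energy at ωB97M-V/def2-TZVP on geometries from B3LYP-D3(BJ)/def2-SVP in the gas phase, and a barrier is counted from the reactant at its lowest located minimum.

The climb to the saddle point comes out as a 39.8 kcal/mol barrier in electronic energy above the reactant at its lowest located minimum at ωB97M-V/def2-TZVP//B3LYP-D3(BJ)/def2-SVP in the gas phase. The blind forecast of 33.0 kcal/mol for the barrier in electronic energy above the reactant at its lowest located minimum at ωB97M-V/def2-TZVP//B3LYP-D3(BJ)/def2-SVP in the gas phase lies 6.8 kcal/mol under the calculated value.

That is one way of quoting this saddle point, and the others follow one kind of energy at a time. Zero-point energy is the vibrational energy that a molecule keeps even at absolute zero. With that term in place, the step shows a 36.5 kcal/mol barrier in electronic energy with zero-point energy above the reactant at its lowest located minimum at ωB97M-V/def2-TZVP//B3LYP-D3(BJ)/def2-SVP in the gas phase. Next comes a 37.2 kcal/mol barrier in enthalpy above the reactant at its lowest located minimum at ωB97M-V/def2-TZVP//B3LYP-D3(BJ)/def2-SVP in the gas phase. Free energy is the following kind, and the calculation has a 35.2 kcal/mol barrier in free energy (harmonic, 1 atm) above the reactant at its lowest located minimum at ωB97M-V/def2-TZVP//B3LYP-D3(BJ)/def2-SVP in the gas phase. Changing the standard state gives a 35.2 kcal/mol barrier in free energy (harmonic, 1 M) above the reactant at its lowest located minimum at ωB97M-V/def2-TZVP//B3LYP-D3(BJ)/def2-SVP in the gas phase. Treating the low modes after Grimme gives a 35.7 kcal/mol barrier in free energy (low modes after Grimme, 1 atm) above the reactant at its lowest located minimum at ωB97M-V/def2-TZVP//B3LYP-D3(BJ)/def2-SVP in the gas phase. With both of those choices made, the step shows a 35.7 kcal/mol barrier in free energy (low modes after Grimme, 1 M) above the reactant at its lowest located minimum at ωB97M-V/def2-TZVP//B3LYP-D3(BJ)/def2-SVP in the gas phase.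

Last, where the step leads. The path ends with a 23.9 kcal/mol reaction energy in electronic energy between the minima at the two ends of the path at ωB97M-V/def2-TZVP//B3LYP-D3(BJ)/def2-SVP in the gas phase. The calculation also holds a 33.2 kcal/mol reaction energy in electronic energy between the minima at the two ends of the path at B3LYP-D3(BJ)/def2-SVP in the gas phase. The separated products give a 26.4 kcal/mol reaction energy in electronic energy between the separate, relaxed molecules of the two sides at ωB97M-V/def2-TZVP//B3LYP-D3(BJ)/def2-SVP in the gas phase. The blind forecast of 8.0 kcal/mol for the reaction energy in electronic energy between the separate, relaxed molecules of the two sides at ωB97M-V/def2-TZVP//B3LYP-D3(BJ)/def2-SVP in the gas phase lies 18.4 kcal/mol under the calculated value.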